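`CC1=NC[CH2:4][O:9]1`

The reacting carbon C4 carries two hydrogens, H4a and H4b, and stands next to the ring oxygen O9, in the step drawn as `CC1=NC[CH2:4][O:9]1>>CC1=NC[C-:4]=[O+:9]1.[H][H]`. What is called its class here: steps of two public data sets, computed anew, whose bonds form, break and change in order between the same elements and in the same pattern as this one's.

What is the reactant? It is `CC1=NCCO1`, an oxazoline: a single five-membered ring of three carbons, one nitrogen and one oxygen, with a methyl group on the carbon between nitrogen and oxygen.

What stands around the reacting atoms? C4 is a methylene carbon. Its neighbours in the ring are O9 and a second methylene carbon, and that second methylene carbon is bonded to the nitrogen. O9 links C4 to the ring carbon that bears the methyl group, and that carbon is joined to the nitrogen by a double bond. The methyl group and the carbon-nitrogen double bond stand apart from the bonds that change.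

Which bonds change? C4-H4a breaks and C4-H4b breaks, both on the same carbon. H4a-H4b forms, and the two hydrogens leave as dihydrogen, `[H][H]`. C4-O9 rises to a double bond. At the saddle point, C4, H4a and H4b form a ring of three atoms, and C4-O9 lies outside that ring.

What is new in the product? `CC1=NC[C-:4]=[O+:9]1` keeps the ring of the reactant, now with a double bond between C4 and O9. C4 bears no hydrogen and a formal negative charge, and O9 bears a formal positive charge.

The geometries come from B3LYP-D3(BJ)/def2-SVP; the barriers, electronic energies in the gas phase, count from the minimum at the reactant end of the path. From B3LYP/def2-SVP to B3LYP-D3(BJ)/def2-SVP this step's barrier goes from 89.6 kcal/mol to 88.9 kcal/mol: by -0.7 kcal/mol. Of its class 75 steps are computed alike: for them that move has a median of -0.7 kcal/mol, and eight of ten lie between -0.9 kcal/mol and -0.5 kcal/mol: this step lies inside that span. For a next step of this class computed alike: add the class's median to the barrier at B3LYP/def2-SVP and allow for 0.2 kcal/mol: in eight of ten or more of these steps the sum lay that near the barrier at B3LYP-D3(BJ)/def2-SVP. On this step itself 89.6 kcal/mol with the median added gives 88.9 kcal/mol, 0.0 kcal/mol from the 88.9 kcal/mol at B3LYP-D3(BJ)/def2-SVP: within that allowance; taken as it is, the barrier at B3LYP/def2-SVP misses that at B3LYP-D3(BJ)/def2-SVP by 0.7 kcal/mol; this step is one of the 75 steps counted.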